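Bonds to make and break in `[CH2:9]=[S+:6][O-:2].C[C:1]#[C:5]C(F)F>>C[C:1]1=[C:5](C(F)F)[CH2:9][S:6][O:2]1`: C9-C5 and O2-C1 form, C9-S6 drops to a single bond, and C5-C1 drops to a double bond. The step drawn here, read from left to right, is a 1,3-dipolar cycloaddition of a sulfine (a thiocarbonyl oxide) to an alkyne.

Now the partners, atom by atom. The sulfine `[CH2:9]=[S+:6][O-:2]` is a chain of three heavy atoms, with S6 between C9 and O2. C9 is a methylene end: it carries two hydrogens and its double bond to S6. S6 carries the formal positive charge and has no substituent beyond C9 and O2. O2 is terminal, singly bonded to S6, and carries the formal negative charge. The two charges cancel, so the molecule is neutral overall.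

The alkyne `C[C:1]#[C:5]C(F)F` is internal, with no hydrogen on either triple-bonded carbon. C1 bears a methyl group. C5 bears a difluoromethyl group, a single carbon with two fluorines and one hydrogen. The two alkyne carbons carry different groups, so the pairing as drawn is worth writing down: the methylene end C9 joins the carbon with the difluoromethyl group, and O2 joins the carbon with the methyl group. S6 gains no bond to either alkyne carbon. S6-O2 is drawn as a single bond on both sides of the arrow.

The product `C[C:1]1=[C:5](C(F)F)[CH2:9][S:6][O:2]1` is a neutral five-membered ring of C1, C5, C9, S6 and O2, with sulfur and oxygen adjacent. C1 now bears the methyl group and O2, C5 bears the difluoromethyl group and C9, and the formal charges on S6 and O2 are gone.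

Geometries from B3LYP-D3(BJ)/def2-SVP; on them electronic energies in the gas phase, barriers from the complex of the two partners. At B3LYP-D3(BJ)/def2-SVP this step's barrier is 17.7 kcal/mol, at B3LYP-D3(BJ)/def2-TZVP 21.7 kcal/mol: a move by +4.0 kcal/mol. Of its class 42 steps are computed alike: for them that move has a median of +4.8 kcal/mol, and eight of ten lie between +3.8 kcal/mol and +5.6 kcal/mol: this step lies inside that span. The barrier at B3LYP-D3(BJ)/def2-SVP with the class's median added came within 1.0 kcal/mol of the barrier at B3LYP-D3(BJ)/def2-TZVP in eight of ten or more of these steps: allow for as much on a next step of the class. This step's own sum, 22.5 kcal/mol, misses its barrier at B3LYP-D3(BJ)/def2-TZVP by 0.8 kcal/mol: within the allowance; with nothing added the two barriers lie 4.0 kcal/mol apart; this step is one of the 42 steps counted.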